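`COC(=O)[CH:6]=[N+:1]=[N-:7].C[C:4]#[CH:8]>>COC(=O)[C@H:6]1[N:1]=[N:7][C:4](C)=[CH:8]1`

`COC(=O)[CH:6]=[N+:1]=[N-:7].CC(C)[C:4]#[CH:8]>>COC(=O)[C@@H:6]1[N:1]=[N:7][C:4](C(C)C)=[CH:8]1`

Read from left to right, both reactions drawn here are of one class: each is a 1,3-dipolar cycloaddition of a diazo compound to an alkyne.

The single change between the two structures sits on C4: a methyl group in the methyl member, an isopropyl group in the isopropyl member. Everything else is shared, so one description covers both. The diazo compound is the same molecule each time. C6 carries one hydrogen and the methyl ester group and is double-bonded to N1; N1 has the formal plus charge and the terminal N7 the formal minus charge. The alkyne is terminal: C8 is the end carbon, with its hydrogen, and it is triple-bonded to C4, which holds the varied group.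

Now the bond changes, for both members at once. Two bonds form, C6-C8 and N7-C4. C6-N1 drops to a single bond and C8-C4 drops to a double bond, and no bond breaks outright. Worth keeping straight: the varied group stands directly on a reacting atom, C4, the one that takes on the new bond to N7.

Each product is a neutral five-membered ring of C6, N1, N7, C4 and C8. It has a nitrogen-nitrogen double bond and a carbon-carbon double bond. C6 is the ring carbon with the hydrogen and the ester group, and the methyl or isopropyl group stays on C4.

At 1.0 kcal/mol or less a gap counts as too close to call; both members' barriers are counted from the separated molecules; the barriers are given in electronic energy, in the gas phase; one set of geometries, from B3LYP-D3(BJ)/def2-SVP, serves both levels.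

At B3LYP-D3(BJ)/def2-SVP the barrier is 16.4 kcal/mol for the methyl member and 15.3 kcal/mol for the isopropyl member; the isopropyl member's is the lower by 1.1 kcal/mol.

The methyl member comes to a barrier of 20.2 kcal/mol at ωB97M-V/def2-TZVP, the isopropyl member to one of 19.1 kcal/mol: the isopropyl member has the lower barrier, by 1.1 kcal/mol.

The methyl member's barrier moves by +3.8 kcal/mol from B3LYP-D3(BJ)/def2-SVP to ωB97M-V/def2-TZVP, the isopropyl member's by +3.8 kcal/mol: taken as the isopropyl member's barrier less the methyl member's, the gap is -1.1 kcal/mol before the change and after, the same to the tenth.

Among 407 counted pairs that 380 reactions of the class form, by size, the median move is 3.6 kcal/mol for a barrier and 0.4 kcal/mol for a gap, and eight gaps of ten move by 1.1 kcal/mol or less; the order that is called at B3LYP-D3(BJ)/def2-SVP, in 282 pairs, stands at ωB97M-V/def2-TZVP in 258, is turned round in 5 and is too close to call in 19; this pair is among those counted.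

Should a further pair of this class come up, what the gap is at B3LYP-D3(BJ)/def2-SVP serves as the estimate at ωB97M-V/def2-TZVP, and eight of ten stay within 1.1 kcal/mol of that; a barrier by itself moves by 3.6 kcal/mol in the median, at least twice as far as a gap (0.4 kcal/mol); the 1.1 kcal/mol comes from the spread of the gaps' moves and says nothing of the error of either level.

This pair's own move of the gap, 0.0 kcal/mol, lies within the 1.1 kcal/mol that covers eight cases of ten; the isopropyl member has the lower barrier at B3LYP-D3(BJ)/def2-SVP and at ωB97M-V/def2-TZVP alike: the order holds.

How often such an estimate holds was counted on some computed cases of the class; for further cases it may hold less often.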